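Question: for the fragmentation `C[CH:2]([CH3:3])[CH:1](N)[CH:5](C)[CH3:7]>>C/[CH:2]=[CH:1]/N.C[CH:5]=[CH2:7].[CH4:3]`, what did a forecast made from the structures alone say about the barrier, the two breaking carbon-carbon bonds and the position of the transition state, and what does the calculation give for each?

The forecaster could see the drawn structures, the list of bonds that change, the level and the medium. It could see no energy, no length and no bond order. The reactant is `C[CH:2]([CH3:3])[CH:1](N)[CH:5](C)[CH3:7]`, and the products are the enamine `C/[CH:2]=[CH:1]/N`, propene `[CH2:7]=[CH:5]C` and methane `[CH4:3]`. Read off the drawing, C1 bears the amino group and is bonded to C2 and to C5. C2 bears the methyl carbon C3, and C5 bears the methyl carbon C7, to which H7 belongs. Between reactant and products, C1-C5 breaks, C2-C3 breaks, C7-H7 breaks and C3-H7 forms. C1-C2 rises to a double bond in the enamine, and C5-C7 rises to a double bond in propene. The six reacting atoms C3, C2, C1, C5, C7 and H7 make up a ring at the saddle point.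

The forecaster reasoned that six electrons shift around this closed loop, in the manner of a retro-ene fragmentation. It reasoned that two carbon-carbon single bonds are given up at once, and that the two new pi bonds and the new bond to hydrogen would return too little to pay for them. The forecaster thought that the lone pair of the amino group would help somewhat by conjugating with the developing double bond at C1. In the forecaster's view this help should not offset the cost of stretching two carbon-carbon bonds while a hydrogen shifts across the ring, so it expected a very high barrier. For the geometry, the forecaster expected both breaking carbon-carbon bonds to be stretched beyond a bonding distance but not separated. It reasoned that C1-C5 should be the longer of the two because the enamine pi bond would form more readily. The forecaster judged that the cyclic shift would be synchronous, and it guessed a central transition state.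

Now the calculation, geometry first. At the saddle point it gives 1.47 Å for C3-H7 and 1.29 Å for C7-H7 and 2.04 Å for C1-C5 and 2.51 Å for C2-C3 at the transition state. On the two carbon-carbon bonds: C2-C3 at the transition state, 2.51 Å, is longer than C1-C5, 2.04 Å. On the two bonds to H7: C7-H7 at the transition state, 1.29 Å, is shorter than C3-H7, 1.47 Å.

The next question is how far each bond has changed, and here bond orders are Wiberg bond orders in the IAO basis and charges are IAO charges, at B3LYP-D3(BJ)/def2-SVP on the data set's geometries. On the methyl carbon's bond to the chain and on the central bond: C2-C3 has made 66% of its change in bond order at the transition state, and C1-C5 has made 49% of its change in bond order. On the hydrogen shift: C7-H7 has made 44% of its change in bond order, and C3-H7 has made 42% of its change in bond order. The bonds that become double show a bond order of 1.38 for C1-C2 and a bond order of 1.27 for C5-C7. For the ring as a whole, on average the four forming and breaking bonds stand at 50% of their change in bond order, and the calculation gives a synchronicity of 0.90 at the transition state. The departing methyl carbon appears as C3 with a charge of -0.52 e at the transition state, next to H7 with a charge of 0.16 e.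

Then the energies, with the convention stated once: unless something else is named, an energy here is an electronic energy at B3LYP-D3/TZVP in the gas phase, and a barrier is counted from the reactant as the data set optimised it on its own. The energies are the RGD1 data set's own, at B3LYP-D3/TZVP; the set assigned the saddle point to this reaction with a trained classifier and reports no path followed from it at a DFT level; bond orders and charges are ours, at B3LYP-D3(BJ)/def2-SVP on the data set's geometries. For the forward direction the calculation gives a 108.0 kcal/mol barrier in electronic energy at B3LYP-D3/TZVP in the gas phase (above the reactant as the data set optimised it on its own). Between the two sides it gives a 34.0 kcal/mol reaction energy in electronic energy at B3LYP-D3/TZVP in the gas phase (between the molecules of the two sides, each as the data set optimised it on its own). For the way back it gives a reverse barrier of 74.0 kcal/mol in electronic energy at B3LYP-D3/TZVP in the gas phase (above the separate products, each as the data set optimised it on its own).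

The verdicts come item by item. On the barrier: the blind forecast of 82.0 kcal/mol for the barrier in electronic energy at B3LYP-D3/TZVP in the gas phase (above the reactant as the data set optimised it on its own) came out 26.0 kcal/mol too low. On the central carbon-carbon bond: the blind forecast of 2.25 Å for C1-C5 at the transition state came out 0.21 Å too long. On the bond to the methyl carbon: the forecast of 2.15 Å for C2-C3 came out 0.36 Å too short. On the position of the saddle point: the blind forecast that the transition state would be central holds: this is a central transition state.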